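`CC(C)=[C:1]1[O:3][C:9](=O)[C@H:4]1C(=O)C(F)(F)F`

Student: What has to change in this ring for carbon dioxide to leave, and how high is the barrier on the way?

Tutor: Start with the bonds that have to go. Two bonds have to break, C4-C9 and O3-C1, and you can read them straight off the reaction: `CC(C)=[C:1]1[O:3][C:9](=O)[C@H:4]1C(=O)C(F)(F)F>>CC(C)=[C:1]=[CH:4]C(=O)C(F)(F)F.O=[C:9]=[O:3]`. As drawn, from left to right, this step is a loss of carbon dioxide from a 4-alkylidene beta-lactone to an allene.

Now read the reactant with me, atom by atom. It holds a four-membered ring. Walk around it: C1 is bonded to O3, O3 to C9, C9 to C4, and C4 back to C1. Outside the ring, C1 carries a double bond to a carbon with two methyl groups, C9 carries a carbonyl oxygen, and C4 carries one hydrogen and a carbonyl group that bears the trifluoromethyl group.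

Turn to the other side of the arrow. With C4-C9 and O3-C1 broken, the ring comes apart into two molecules. C9 and O3 leave with the carbonyl oxygen on C9 as carbon dioxide, so C9-O3 rises to a double bond. C1 and C4 remain in the allene, where C4-C1 rises to a double bond and C1 is the middle carbon. C4 keeps its hydrogen and its carbonyl group, and C1 keeps its double bond to the carbon with two methyl groups. The open questions concern the path between these two sides.

The level is B3LYP-D3(BJ)/def2-SVP in the gas phase and the energies are given in electronic energy, unless something else is named; a barrier is counted from the minimum at the reactant end of the path. Bond orders are Wiberg bond orders in the IAO basis.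

We walk along the path from the reactant end. Keep your eye on C4-C9 and O3-C1 in the ring. 2% into the stretch of the path in which the bonds change, the electronic energy at B3LYP-D3(BJ)/def2-SVP in the gas phase stands at 4.7 kcal/mol above the minimum at the reactant end of the path; C4-C9 is 1.62 Å long (bond order 0.84), O3-C1 is 1.51 Å long (0.88).

Where on the path does the transition state lie? The transition state comes at 57% of the stretch of the path in which the bonds change. How long are C4-C9 and O3-C1 at that place, and what is the energy there? 57% into the stretch of the path in which the bonds change, the electronic energy at B3LYP-D3(BJ)/def2-SVP in the gas phase stands at 37.5 kcal/mol above the minimum at the reactant end of the path; C4-C9 is 2.00 Å long (bond order 0.36), O3-C1 is 1.93 Å long (0.33).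

How high is the barrier, then? The step carries a barrier of 37.5 kcal/mol in electronic energy above the minimum at the reactant end of the path at B3LYP-D3(BJ)/def2-SVP in the gas phase. Beside it stands a barrier of 41.2 kcal/mol in electronic energy above the minimum at the reactant end of the path at ωB97M-V/def2-TZVP//B3LYP-D3(BJ)/def2-SVP in the gas phase.

How far have the bond changes come at that saddle point? Judged by how far the bond changes have come at the transition state, 62% on average (under 40% early, over 60% late), the transition state is late; the per cent of the stretch says where it lies on the way, which is another measure. Along the path the bonds change in one stage.

Now look again at C4-C9 and O3-C1. 99% into the stretch of the path in which the bonds change, the electronic energy at B3LYP-D3(BJ)/def2-SVP in the gas phase stands at 16.6 kcal/mol above the minimum at the reactant end of the path; C4-C9 is 2.35 Å long (bond order 0.05), O3-C1 is 2.20 Å long (0.05). At 99% of that stretch the path is not yet at its end: the energy there lies 27.7 kcal/mol above the minimum at the product end of the path. The calculation gives a reaction energy in electronic energy between the minima at the two ends of the path at B3LYP-D3(BJ)/def2-SVP in the gas phase that comes to -11.1 kcal/mol.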